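`C=C[C:9]#[N+:8][O-:2].O=C1CCC[CH:6]=[C:4]1Cl`

The ring of five atoms in which the bonds change at the saddle point consists of C9, N8, O2, C4 and C6 of the reaction `C=C[C:9]#[N+:8][O-:2].O=C1CCC[CH:6]=[C:4]1Cl>>C=C[C:9]1=[N:8][O:2][C@:4]2(Cl)C(=O)CCC[C@H:6]12`. Three of these atoms belong to `C=C[C:9]#[N+:8][O-:2]`, in which C9 is triply bonded to N8, N8 bears the positive formal charge, and O2, bonded to N8 alone, bears the negative one. C9 also carries a vinyl group, which stands outside the ring of reacting atoms and keeps its carbon-carbon double bond in the product as drawn. The other two atoms, C4 and C6, are the alkene carbons of `O=C1CCC[CH:6]=[C:4]1Cl`, a ketone with a ring of six carbon atoms. C4 carries the chlorine atom and is bonded to the carbonyl carbon. C6 carries a hydrogen atom and is bonded to a methylene group of that ring. Comparing the two sides of the reaction gives the connectivity. The new bond C9-C6 forms at the hydrogen-bearing alkene carbon, and the new bond O2-C4 forms at the chlorine-bearing one. C6-C4 drops to a single bond, and C9-N8 drops to a double bond. The formal charges on N8 and O2 are absent from `C=C[C:9]1=[N:8][O:2][C@:4]2(Cl)C(=O)CCC[C@H:6]12`. In that product a five-membered ring is fused to the ring of six carbon atoms along C6-C4. C4 is now bonded to chlorine, O2, C6 and the carbonyl carbon, and C6 to hydrogen, C9, C4 and the methylene carbon, and both are stereocentres as drawn. The chlorine atom and the carbonyl group stay in place through the step, and none of their bonds is among those that change. Energies are electronic, at B3LYP-D3(BJ)/def2-SVP; the barrier is counted from the complex of the two partners; each number in a solvent rests on single points at the gas-phase geometries and is set against the gas phase; 0.5 kcal/mol or less counts as about the same. For this cycloaddition the calculation gives a barrier of 15.6 kcal/mol in the gas phase. In acetonitrile the conductor-like model lowers the barrier by 0.6 kcal/mol and SMD lowers it by 0.7 kcal/mol. In toluene the conductor-like model lowers the barrier by 0.3 kcal/mol and SMD raises it by 0.2 kcal/mol: both count as about the same as in the gas phase. Between the two solvents in the conductor-like model the barrier differs by 0.3 kcal/mol, which counts as about the same. By charge is meant the IAO charge. The labelled atoms are C9, N8 and O2 of the vinyl-bearing partner and the alkene carbons C4 and C6 of the ketone, and at them C9-C6 and O2-C4 form, C9-N8 drops to a double bond and C6-C4 drops to a single bond. The labelled atoms bear 0.13 e less charge, whatever its sign, at the transition state than at the reactant end of the path. Take 100 steps computed alike whose labelled atoms bear over 0.10 e less charge, signs aside, at the transition state: acetonitrile in the conductor-like model lowers the barrier in 31 of them, leaves it about the same in 38 and raises it in 31; this step is among the 31 with the lower barrier; in SMD acetonitrile lowers this step's barrier.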